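Which bonds have to be broken and made in `C=[C:8]1[O:4][C:5](=O)[C@:9]1(C)C(F)F>>C=[C:8]=[O:4].C[C:9](C(F)F)=[C:5]=O`?

As drawn, from left to right, this step is a [2+2] cycloreversion of a 4-alkylidene beta-lactone to two ketenes.

Two bonds have to break, C9-C8 and C5-O4, and both belong to the ring of the reactant, `C=[C:8]1[O:4][C:5](=O)[C@:9]1(C)C(F)F`. Two further bonds change their order: C9-C5 rises to a double bond, and O4-C8 rises to a double bond. No bond joins atoms that stand apart in the reactant: each bond that is made exists already as a single bond of the ring.

Now take the reactant atom by atom. It holds a four-membered ring: C8 is bonded to O4, O4 to C5, C5 to C9, and C9 to C8. C8 carries a methylene group outside the ring, joined by a double bond. O4 is the ring oxygen. C5 carries a carbonyl oxygen outside the ring, so C5 and O4 make up the ester linkage of the lactone. C9 is a quaternary carbon: besides its two ring bonds it bears a methyl group and a difluoromethyl group, and it is drawn as a stereocentre.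

The two bonds that break share no atom, and the two bonds that change their order are the other two sides of the ring. Breaking C9-C8 and C5-O4 therefore leaves two fragments, one holding C8 and O4, the other holding C5 and C9. The methylene, methyl and difluoromethyl groups carry no bond that changes.

What is new is a pair of ketenes. In `C=[C:8]=[O:4]`, C8 bears a double bond to O4 beside its double bond to the methylene group. In `C[C:9](=[C:5]=O)C(F)F`, C9 bears a double bond to C5, which keeps its carbonyl oxygen, and C9 is a stereocentre no longer.

Counted from the reactant at its lowest located minimum; in this class one molecule passes through the saddle point; all at B3LYP-D3(BJ)/def2-SVP, geometries and harmonic frequencies too, as an ideal gas at 298.15 K and 1 atm. A Gibbs free energy of activation adds to the electronic barrier the changes in zero-point energy, thermal enthalpy and, times minus the temperature, entropy. 48.3 kcal/mol in electronic energy, 45.1 kcal/mol in free energy: a correction of -3.2 kcal/mol. The entropy term alone comes to -0.7 kcal/mol: a single molecule keeps its translation and nearly all its rotation on the way to the saddle point. In the 55 reactions counted for this class the median correction is -3.2 kcal/mol, four in five from -3.7 kcal/mol to -2.8 kcal/mol; here it lies inside that range. Taking 3.2 kcal/mol off the electronic barrier of each of these reactions gave the one in free energy to within 0.5 kcal/mol in at least four cases in five: the margin to keep. 48.3 kcal/mol less 3.2 kcal/mol leaves 45.1 kcal/mol; computed: 45.1 kcal/mol; the gap, 0.0 kcal/mol, lies inside the margin.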